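`C[CH:9]=[N+:6]=[N-:7].COC(OC)[C:8](C)=[CH2:1]`

The ring of atoms in which the bonds change runs through C9, N6, N7, C8 and C1, in the reaction `C[CH:9]=[N+:6]=[N-:7].COC(OC)[C:8](C)=[CH2:1]>>COC(OC)[C@:8]1(C)[N:7]=[N:6][C@H:9](C)[CH2:1]1`. As drawn, from left to right, this step is a 1,3-dipolar cycloaddition of a diazo compound to an alkene. The left partner is a small molecule: C9 carries a methyl group and a hydrogen and is doubly bonded to N6, which bears a positive formal charge, while the terminal N7 bears a negative one. In the right partner, C8 carries a methyl group and a carbon with two methoxy groups, and it is doubly bonded to the methylene end C1. Reading the two sides against each other, C9-C1 forms and N7-C8 forms. C9-N6 drops to a single bond, and C1-C8 drops to a single bond. The product as drawn holds a five-membered ring in which the two nitrogen atoms are doubly bonded to each other and carry no formal charge. At the saddle point, the reacting atoms form a ring of five atoms.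

The saddle point and the minima on both sides were optimised at B3LYP-D3(BJ)/def2-SVP in the gas phase; every other level named below is a single point on those geometries. How high is the barrier at the level of the optimisation? What does each of the other levels give for this saddle point, and what for the energy of the whole step? How far does each barrier lie from the number of the geometry's own level?

The setting, unless another is named: electronic energy, B3LYP-D3(BJ)/def2-SVP, the gas phase, with a barrier measured from the separated molecules. For the saddle point, the calculation gives a barrier of 7.7 kcal/mol at B3LYP-D3(BJ)/def2-SVP in the gas phase, in electronic energy, above the separated molecules. A single point on those geometries yields a barrier of 13.2 kcal/mol at M06-2X/def2-TZVP//B3LYP-D3(BJ)/def2-SVP in the gas phase, in electronic energy, above the separated molecules. The next single point comes to a barrier of 9.7 kcal/mol at PBE0-D3(BJ)/def2-TZVP//B3LYP-D3(BJ)/def2-SVP in the gas phase, in electronic energy, above the separated molecules. Then comes a barrier of 11.5 kcal/mol at ωB97M-V/def2-TZVP//B3LYP-D3(BJ)/def2-SVP in the gas phase, in electronic energy, above the separated molecules. The last of the single points returns a barrier of 11.5 kcal/mol at ωB97X-D/6-311+G(d,p)//B3LYP-D3(BJ)/def2-SVP in the gas phase, in electronic energy, above the separated molecules.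

Now the far end of the step, the ring `COC(OC)[C@@]1(C)C[C@@H](C)N=N1`. The conversion of the two partners into this ring carries a -38.7 kcal/mol reaction energy at B3LYP-D3(BJ)/def2-SVP in the gas phase, in electronic energy, between the separate, relaxed molecules of the two sides. Single points on the minima yield a -39.7 kcal/mol reaction energy at M06-2X/def2-TZVP//B3LYP-D3(BJ)/def2-SVP in the gas phase, in electronic energy, between the separate, relaxed molecules of the two sides. Next stands a -43.0 kcal/mol reaction energy at PBE0-D3(BJ)/def2-TZVP//B3LYP-D3(BJ)/def2-SVP in the gas phase, in electronic energy, between the separate, relaxed molecules of the two sides. Then comes a -44.1 kcal/mol reaction energy at ωB97M-V/def2-TZVP//B3LYP-D3(BJ)/def2-SVP in the gas phase, in electronic energy, between the separate, relaxed molecules of the two sides. The series closes with a -44.1 kcal/mol reaction energy at ωB97X-D/6-311+G(d,p)//B3LYP-D3(BJ)/def2-SVP in the gas phase, in electronic energy, between the separate, relaxed molecules of the two sides.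

Back at the saddle point, each barrier can be set against the number of the optimising level, in the order used above. With B3LYP-D3(BJ)/def2-SVP as the reference, M06-2X/def2-TZVP//B3LYP-D3(BJ)/def2-SVP gives a barrier, counted from the separated molecules, that is 5.5 kcal/mol higher, in electronic energy in the gas phase. Next, with B3LYP-D3(BJ)/def2-SVP as the reference, PBE0-D3(BJ)/def2-TZVP//B3LYP-D3(BJ)/def2-SVP gives a barrier, counted from the separated molecules, that is 2.0 kcal/mol higher, in electronic energy in the gas phase. For the third single point, with B3LYP-D3(BJ)/def2-SVP as the reference, ωB97M-V/def2-TZVP//B3LYP-D3(BJ)/def2-SVP gives a barrier, counted from the separated molecules, that is 3.8 kcal/mol higher, in electronic energy in the gas phase. For the fourth, with B3LYP-D3(BJ)/def2-SVP as the reference, ωB97X-D/6-311+G(d,p)//B3LYP-D3(BJ)/def2-SVP gives a barrier, counted from the separated molecules, that is 3.8 kcal/mol higher, in electronic energy in the gas phase.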